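The bonds to be made and broken carry their atom labels in `C[c:7]1nc[cH:5][n:9][n:2]1.CC(C)(C)[C:4]#[CH:6]>>CC(C)(C)[c:4]1[c:7](C)nc[cH:5][cH:6]1.[N:9]#[N:2]`: C7-C4 and C5-C6 form, while C7-N2 and N9-C5 break.

The step drawn here, read from left to right, is a Diels-Alder reaction of a triazine or pyridazine with an alkyne in which dinitrogen leaves in the same kinetic step. From the saddle point the path followed at this level leads down to the aromatic ring and dinitrogen and passes the bicyclic adduct's geometry without stopping at a minimum.

What does the ring molecule bring to these bonds? It is a six-membered ring of three nitrogen and three carbon atoms, in which N2 and N9 are bonded to each other. C7 is bonded to N2 and bears a methyl group. C5 is bonded to N9 and bears a hydrogen. The third nitrogen links C7 to an unlabelled ring carbon, and that carbon, which bears a hydrogen, is bonded to C5.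

What does the alkyne bring? Its triple bond is C4-C6, with a tert-butyl group on C4 and a hydrogen on C6.

What is new in the products? A new six-membered ring holds one nitrogen and five carbon atoms, and C4-C6 is now one of its ring bonds. C7 bears the methyl group and C4 the tert-butyl group on neighbouring ring atoms, while C5 and C6 bear one hydrogen each. N2 and N9 leave as dinitrogen, with N2-N9 as its triple bond.

Geometries from B3LYP-D3(BJ)/def2-SVP; on them electronic energies in the gas phase, barriers from the separated molecules. This step's barrier reads 25.3 kcal/mol at B3LYP-D3(BJ)/def2-SVP and 28.6 kcal/mol at B3LYP-D3(BJ)/def2-TZVP, a move by +3.3 kcal/mol. In its class, 296 steps computed alike, the same change comes to +3.5 kcal/mol in the median and to between +2.7 kcal/mol and +5.0 kcal/mol in eight of ten: this step lies inside that span. The B3LYP-D3(BJ)/def2-TZVP barrier of a next step computed alike is estimated from its B3LYP-D3(BJ)/def2-SVP barrier by adding the class's median, and 1.5 kcal/mol is the allowance: it held in eight of ten or more of these steps. By themselves this step's two barriers differ by 3.3 kcal/mol; once the median is added the distance is 0.2 kcal/mol (the sum: 28.8 kcal/mol): within the allowance. This step is one of the 296 steps counted.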